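The bonds to be made and broken are read from the two sides as drawn: `[CH2:6]=[O+:2][O-:7].CN(C)[CH:8]=[CH2:3]>>CN(C)[C@@H:8]1[CH2:6][O:2][O:7][CH2:3]1`. As drawn, from left to right, this step is a 1,3-dipolar cycloaddition of a carbonyl oxide to an alkene. Two bonds form, C6-C8 and O7-C3. C6-O2 drops to a single bond, and C8-C3 drops to a single bond. The left side holds two separate molecules. One is the carbonyl oxide, a chain of three heavy atoms: C6 is a methylene end, O2 in the middle carries the formal positive charge, and the terminal O7 carries the formal negative charge. The other is the alkene, in which C8 bears the dimethylamino group and one hydrogen, and C3 is a methylene end. The new C6-C8 bond therefore joins a methylene end to the substituted alkene carbon, and the new O7-C3 bond joins the charged terminal oxygen to the other methylene end. The right side holds one molecule with no formal charges, built on a five-membered ring of three carbons and two oxygens. A single level serves throughout, B3LYP-D3(BJ)/def2-SVP in the gas phase, for geometries and harmonic frequencies too; in this class two molecules become one; the two reaction energies told here are taken between the separate, relaxed molecules of the two sides, as the product side's energy less the reactant side's. This step's reaction energy is -59.3 kcal/mol in electronic energy and -54.1 kcal/mol with zero-point energy: a correction of +5.2 kcal/mol. Zero-point energy is what vibrations hold even at absolute zero; where two molecules join, part of their translation and rotation turns into new vibrations, which add to the product side's zero-point energy. Leaving the class aside and counting all 22,029 computed steps in which two molecules become one, none larger than 28 non-hydrogen atoms, the median correction is +4.5 kcal/mol, four in five from +3.4 kcal/mol to +5.6 kcal/mol; for a similar step of a class not counted here: add 4.5 kcal/mol to its electronic reaction energy; margin 1.1 kcal/mol. That count is mostly of cycloadditions, though, and a whole class of any kind can lie outside its margin. Narrowed to this class (241 counted steps) the median correction is +5.1 kcal/mol and four in five fall between +4.5 kcal/mol and +5.5 kcal/mol; this step's own correction lies inside that range. To estimate the reaction energy with zero-point energy of a further step of this class, add 5.1 kcal/mol to its electronic reaction energy and allow 0.6 kcal/mol, that range's farthest reach from its median; what the margin covers is the correction's spread, not the error of a reaction energy. On this step, by the count of molecules alone, -59.3 kcal/mol plus 4.5 kcal/mol gives -54.8 kcal/mol, 0.7 kcal/mol from the computed -54.1 kcal/mol: inside the count's margin of 1.1 kcal/mol. The class's rule on this step: -59.3 kcal/mol plus 5.1 kcal/mol gives -54.2 kcal/mol, 0.1 kcal/mol from the computed -54.1 kcal/mol, inside the class's margin of 0.6 kcal/mol; on this step the class's rule is the closer of the two.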